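Bonds to make and break in `Clc1cccc([C:8]([C:4]2=[C:6]([CH3:7])CCC2)=[O:9])c1>>Clc1cccc(/[C:8](=[C:4]2\CCC[C:6]2=[CH2:7])[OH:9])c1`: H7-O9 forms and H7-C7 breaks. H7 starts on the methyl carbon C7 and ends on the carbonyl oxygen O9. Between those two atoms run C6, C4 and C8, and the drawing rearranges that whole chain. C7-C6 rises to a double bond, C6-C4 drops to a single bond, C4-C8 rises to a double bond and C8-O9 drops to a single bond. The carbon skeleton stays connected as drawn, and H7 is the one atom that moves to a new partner. The carbocycle of the reactant has five ring atoms as drawn. C6 and C4 are two of them. C8 is attached to that ring at C4 and also carries the aryl ring, whose chlorine stands meta to the carbonyl carbon.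

The step drawn here, read from left to right, is a [1,5] sigmatropic shift of hydrogen from a methyl group, cis to the carbonyl group, to the oxygen of an enone or enal, giving a dienol.

So what does "the barrier" of this one saddle point mean? How high is it, and counted from where? How far does the number move when the level changes and the geometries stay fixed? What happens to it in a continuum solvent? Note to self: keep every number tied to its zero and its level.

Convention for these notes: unless the sentence names something else, read every energy as electronic energy at ωB97M-V/def2-TZVP on geometries from B3LYP-D3(BJ)/def2-SVP in the gas phase and every barrier as measured from the reactant at its lowest located minimum. The climb to the saddle point comes out as a barrier of 32.0 kcal/mol at ωB97M-V/def2-TZVP//B3LYP-D3(BJ)/def2-SVP in the gas phase, in electronic energy, above the reactant at its lowest located minimum.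

The path also has a starting point of its own, the minimum at its reactant end. Taking that zero, the same saddle point carries a barrier of 30.5 kcal/mol at ωB97M-V/def2-TZVP//B3LYP-D3(BJ)/def2-SVP in the gas phase, in electronic energy, above the minimum at the reactant end of the path.

Now the level of theory, on unchanged structures. Keeping the structures of the saddle point and of the minima on both sides as B3LYP-D3(BJ)/def2-SVP gave them, the barrier in electronic energy above the reactant at its lowest located minimum in the gas phase is 28.4 kcal/mol at B3LYP-D3(BJ)/def2-SVP, 32.2 kcal/mol at B3LYP-D3(BJ)/6-31G(d), 31.9 kcal/mol at M06-2X/6-311+G(d,p), 32.8 kcal/mol at ωB97X-D/6-311+G(d,p) and 32.0 kcal/mol at ωB97M-V/def2-TZVP.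

Each shift can also be read on its own, with the level that made the geometries as the reference. Set against B3LYP-D3(BJ)/def2-SVP, B3LYP-D3(BJ)/6-31G(d)//B3LYP-D3(BJ)/def2-SVP raises the barrier, counted from the reactant at its lowest located minimum, by 3.8 kcal/mol; both barriers are in electronic energy in the gas phase. Next, set against B3LYP-D3(BJ)/def2-SVP, M06-2X/6-311+G(d,p)//B3LYP-D3(BJ)/def2-SVP raises the barrier, counted from the reactant at its lowest located minimum, by 3.5 kcal/mol; both barriers are in electronic energy in the gas phase. And for the third comparison, set against B3LYP-D3(BJ)/def2-SVP, ωB97X-D/6-311+G(d,p)//B3LYP-D3(BJ)/def2-SVP raises the barrier, counted from the reactant at its lowest located minimum, by 4.4 kcal/mol; both barriers are in electronic energy in the gas phase.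

Last question, the surrounding medium, with three continuum settings to go through. For the opening one, at B3LYP-D3(BJ)/def2-SVP, in electronic energy, a conductor-like polarizable continuum model of acetonitrile in place of the gas phase raises the barrier, counted from the reactant at its lowest located minimum, by 1.3 kcal/mol. For the second, at B3LYP-D3(BJ)/def2-SVP, in electronic energy, a conductor-like polarizable continuum model of toluene in place of the gas phase moves the barrier, counted from the reactant at its lowest located minimum, by 0.7 kcal/mol: the two values count as about the same. For the third, at B3LYP-D3(BJ)/def2-SVP, in electronic energy, the SMD (solvation model based on density) continuum model of toluene in place of the gas phase moves the barrier, counted from the reactant at its lowest located minimum, by 0.6 kcal/mol: the two values count as about the same.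

Where does the step lead? It ends at the dienol `C=C1CCC/C1=C(/O)c1cccc(Cl)c1`.

The step carries an 11.6 kcal/mol reaction energy at ωB97M-V/def2-TZVP//B3LYP-D3(BJ)/def2-SVP in the gas phase, in electronic energy, between the minima at the two ends of the path.

The geometry's own level gives an 11.1 kcal/mol reaction energy at B3LYP-D3(BJ)/def2-SVP in the gas phase, in electronic energy, between the minima at the two ends of the path.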